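The bonds that have to be made and broken are read from the reaction as drawn: `C=[C:2](C)[CH:5]=O.C[CH2:4]C>>C[CH:4](C)[CH:5]=O.C=[CH:2]C`. Sorted by what happens to the bonds, this step stands with steps that start from two molecules, from a public data set, recomputed alike, in which likewise a carbon-carbon bond forms, a carbon-hydrogen bond forms, a carbon-carbon bond breaks and a carbon-hydrogen bond breaks. Membership goes by the changing bonds and by which of them share an atom, not by what else the molecules bear; the largest member has 10 non-hydrogen atoms. H4-C2 and C4-C5 form, while C4-H4 and C2-C5 break. One molecule is an unsaturated aldehyde whose formyl carbon C5 carries the oxygen by a double bond and one hydrogen. C5 is joined by a single bond to C2, an alkene carbon that also bears a methyl group and a double bond to a terminal methylene. C2 carries no hydrogen as drawn. The other molecule is propane, and its reacting atom is the central carbon C4, which holds two methyl groups, one further hydrogen and H4. At the saddle point the reacting atoms C2, H4, C4 and C5 form a ring of four atoms. The new C4-C5 bond gives the saturated aldehyde `C[CH:4](C)[CH:5]=O`, whose C4 now bears the formyl group beside its two methyl groups and its remaining hydrogen. The new H4-C2 bond gives propene, `C=[CH:2]C`, whose C2 now bears the former H4 beside its methyl group and its double bond. Counted from the separated molecules: electronic energies, gas phase, geometries from B3LYP-D3(BJ)/def2-SVP throughout. +1.6 kcal/mol: by so much this step's barrier moves from M06-2X/def2-TZVP, 82.8 kcal/mol, to ωB97M-V/def2-TZVP, 84.4 kcal/mol. Among the 86 steps of its class computed alike the median move is +1.5 kcal/mol; between +0.8 kcal/mol and +1.9 kcal/mol lie eight of ten: this step lies inside that span. What carries over to a next step computed alike is the barrier at M06-2X/def2-TZVP plus the class's median, with an allowance of 0.7 kcal/mol, as an estimate of the barrier at ωB97M-V/def2-TZVP: in the class itself that held for eight of ten or more of the steps. This step's own barriers, 82.8 kcal/mol at M06-2X/def2-TZVP and 84.4 kcal/mol at ωB97M-V/def2-TZVP, differ by 1.6 kcal/mol; the class's median added gives a sum of 84.3 kcal/mol, 0.1 kcal/mol away: within the allowance. This step is itself among the 86 steps counted.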